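We begin at the reactant end of the path, before any bond has started to change. The reaction as drawn is `COC(=O)[C:9]1=[C:8](c2ccco2)[N:3](C)[C:6](=[O:1])[C:5]1=[O:10]>>COC(=O)[C:9](/[C:8](c1ccco1)=[N:3]/C)=[C:5]=[O:10].[C-:6]#[O+:1]`. As drawn, from left to right, this step is a loss of carbon monoxide from a pyrrole-2,3-dione to an imidoylketene.

The reactant, `COC(=O)[C:9]1=[C:8](c2ccco2)[N:3](C)[C:6](=[O:1])[C:5]1=[O:10]`, holds one five-membered ring of N3, C6, C5, C9 and C8, and a second ring, the furan, hangs from it as a substituent. Going round the five-membered ring, N3 is bonded to C8 and C6 and carries a methyl group. C6 is the carbonyl carbon of the ring amide, doubly bonded to O1. C5 is a ketone carbon, doubly bonded to O10, and it stands between C6 and C9. The two carbonyl groups therefore sit on neighbouring ring atoms. C9 and C8 share the one carbon-carbon double bond of the ring. C9 carries the ester group, a methyl ester attached through its carbonyl carbon. C8 carries the furan ring, attached through the furan carbon next to the furan oxygen, and it is also bonded to N3.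

Two species stand on the product side. One is the open-chain molecule `C/N=C(/C(=C=O)C(=O)OC)c1ccco1`, and the other is carbon monoxide, `[C-:6]#[O+:1]`, drawn with a formal negative charge on C6 and a formal positive charge on O1.

Reading across the arrow, two bonds break, N3-C6 and C6-C5, and no new bond forms between atoms. These are the two ring bonds of C6. C6 leaves the ring with O1 as its only partner, and C6-O1 rises to a triple bond. The three-carbon and nitrogen chain that remains is open at N3 and at C5. Within it, N3-C8 rises to a double bond, C9-C8 drops to a single bond, and C5-C9 rises to a double bond. C9, C5 and O10 then form the ketene unit of the product, with the ester group still on C9. C8 is now the imine carbon and still bears the furan ring, and N3 still bears its methyl group. None of the bonds to these three groups stands among those that change. How far have N3-C6 and C6-C5 come at the saddle point?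

A bond's progress is the share made of its change in Wiberg bond order from end to end of the path; the energies, electronic, in the gas phase, at B3LYP-D3(BJ)/def2-SVP, count from the minimum at the reactant end of the path. 44.7 kcal/mol up to the saddle point, +35.8 kcal/mol from end to end of the path. At the saddle point N3-C6 measures 2.09 Å (bond order 0.31) and C6-C5 measures 2.25 Å (bond order 0.25). 72%: so far, on the mean, the two breaking bonds have come at the saddle point; over 49 steps of the class, computed alike, the median is 75%, and the middle eight tenths run from 71% to 78%: this step lies at the lower edge of that span, within a point of its end. Cut in two at their median reaction energy, +39.7 kcal/mol, these steps part so: the less uphill half has its saddle points at a median of 73%, the other half at 75%: in this class the bonds have come less far at the saddle points of the less uphill steps; this step is of the less uphill half. Beside two other classes computed alike, from the most downhill on, each with its median reaction energy and the median of how far the bonds have come at its saddle points: a diimide reduction of an alkene, 222 steps: -71.4 kcal/mol, 21%; a transfer of two hydrogens from formic acid to a carbonyl group, drawn as one step, 66 steps: -17.7 kcal/mol, 42%; this step's class, 49 steps: +39.7 kcal/mol, 75%. Within 4 points of the median of this step's class: there lie eight of ten or more of its steps, and so much a next step of the class has to allow for; less far the less uphill that next step is. This step's reaction energy is better taken from ωB97M-V/def2-TZVP, which on the same geometries gives +25.6 kcal/mol. At ωB97M-V/def2-TZVP the median reaction energy for this step's class would be about +31 kcal/mol in place of +39.7 kcal/mol.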